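`C[N+:3]([B-:4](F)(F)[CH2:5][C:7](c1ccoc1)=[CH2:2])=[CH2:8]`

The bonds in question are C2-C8 and C5-B4, and the reaction that contains them is `C[N+:3]([B-:4](F)(F)[CH2:5][C:7](c1ccoc1)=[CH2:2])=[CH2:8]>>C[N:3]([B:4](F)F)[CH2:8][CH2:2][C:7](c1ccoc1)=[CH2:5]`. As drawn, from left to right, this step is a transfer of the allyl group from boron to the imine carbon within the adduct of an allylborane with an imine, over a ring of six, giving an aminoborane. On the left stands one molecule, with a formal positive charge on N3 and a formal negative charge on B4. N3 carries a methyl group and a double bond to C8, an unsubstituted methylene carbon. B4 carries two fluorine atoms and holds the allyl chain through C5. That chain runs from C5 to C7 and on to the terminal methylene carbon C2, with its double bond drawn between C7 and C2. C7 carries a furan ring, bound through a ring carbon that is not adjacent to the ring oxygen. On the right stands one molecule as well, with no formal charges as drawn. The new bond C2-C8 joins the terminal carbon of the allyl chain to the imine carbon, and two methylene groups now link N3 to C7. C5-B4 is lost, and B4 is three-coordinate as drawn. N3-C8 drops to a single bond, and C2-C7 drops to a single bond. C7-C5 rises to a double bond, which makes C5 the terminal methylene carbon of the product. The class is one in which one molecule becomes another; the level is B3LYP-D3(BJ)/def2-SVP in the gas phase, for geometries and harmonic frequencies too; both reaction energies are differences between the reactant and the product, each at its lowest located minimum, product side less reactant side; each species counts as an ideal gas at 1 atm, 298.15 K; what is called the entropy term is minus the temperature times the change of entropy: plus where entropy is lost, minus where it is gained. For this step the calculation gives a reaction energy of -23.5 kcal/mol in electronic energy and of -21.8 kcal/mol in free energy: its correction is +1.7 kcal/mol. +0.1 kcal/mol is the entropy term by itself: with the count of molecules unchanged, translation carries over and rotation nearly so; zero-point energy and thermal enthalpy make up the other +1.6 kcal/mol of the correction. Across all classes, over 17,607 computed steps in which one molecule becomes another (none larger than 26 non-hydrogen atoms), the median correction is +0.1 kcal/mol, four in five from -1.6 kcal/mol to +3.1 kcal/mol; so the rule by the count of molecules reads, for a step of no known class: its electronic reaction energy unchanged, with 3.0 kcal/mol as the margin. +1.5 kcal/mol is the median correction of 192 counted steps of this one class; four in five of them lie from +0.5 kcal/mol to +2.6 kcal/mol; this step's own correction lies inside that range. The class's own rule puts the reaction energy in free energy of a further step of the class at its electronic reaction energy plus 1.5 kcal/mol, margin 1.1 kcal/mol, and at least four in five of the counted corrections lie that near the median; it is the correction's spread that the margin measures: how accurate the reaction energy is at this level is another matter; 1.1 kcal/mol on a median correction of 1.5 kcal/mol: more than half: what the class adds for a further step is the direction of the correction more than a number. On this step the rule by the count of molecules adds nothing: -23.5 kcal/mol against -21.8 kcal/mol computed, 1.7 kcal/mol apart, inside the count's margin of 3.0 kcal/mol. By the class's rule the estimate is -23.5 kcal/mol plus 1.5 kcal/mol, or -22.0 kcal/mol: a gap of 0.2 kcal/mol to the computed -21.8 kcal/mol, inside that rule's margin of 1.1 kcal/mol; the nearer estimate is the class's.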